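The forecaster thought at once of which end of one molecule should meet which end of the other. The drawing in question is `Br[C:1]#[N+:8][O-:4].COC(=O)[CH:3]=[C:9](C)C>>COC(=O)[C@@H:3]1[C:1](Br)=[N:8][O:4][C:9]1(C)C`. The step drawn here, read from left to right, is a 1,3-dipolar cycloaddition of a nitrile oxide to an alkene. Partner A is `[O-:4][N+:8]#[C:1]Br`, which bears C1, O4 and N8, and partner B is `COC(=O)[CH:3]=[C:9](C)C`, which bears C3 and C9.

Which atoms meet? Bromine stands on C1, and O4 is bound to N8. In partner B, C3 carries the ester group and a hydrogen, while C9 carries two methyl groups. The drawing joins C1 to C3 and O4 to C9, so C1-C3 and O4-C9 form, and a five-membered ring of C3, C1, N8, O4 and C9 closes.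

How long should the two forming bonds be at the transition state? The forecaster reasoned that C1 should be electrophilic and that C3 should be the more nucleophilic end of the alkene. It expected C1-C3 to be the shorter of the two. The forecaster judged O4 a weak nucleophile, and it thought the two methyl groups on C9 would keep O4-C9 long.

How high should the barrier be? The forecaster judged bromine and the ester to make both molecules electron-poor, and it expected only a moderate orbital match. It thought the two methyl groups on C9 would add further cost. From these points the forecaster inferred a figure for the barrier above the complex.

Where should the transition state lie on the path? The forecaster reasoned that forming two sigma bonds should release much energy, and it expected an early transition state from that.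

What does the calculation find? The saddle point comes with a single imaginary frequency of 378i cm-1. Along the path the bonds change in one stage. C1-C3 makes up 63% of the stretching of the two forming bonds in the imaginary mode, and O4-C9 makes up 37% of the stretching of the two forming bonds in the imaginary mode.

Now the forming bonds, one at a time. The optimised structure has C1-C3 measuring 2.29 Å at the transition state. The forecast of 2.12 Å for C1-C3 proved 0.17 Å too short. The same structure has O4-C9 measuring 2.33 Å. The forecast of 2.55 Å for O4-C9 proved 0.22 Å too long. The closed ring has C1-C3 measuring 1.50 Å at the product end of the path and O4-C9 measuring 1.47 Å.

How far have the bonds come at the saddle point? The bond orders are of Wiberg's kind, in the IAO basis and the charges are IAO charges, at B3LYP-D3(BJ)/def2-SVP. On the forming side the structure carries a C1-C3 bond order of 0.24 at the transition state and an O4-C9 bond order of 0.20. Inside the partners it has a C1-N8 bond order of 2.08, a C3-C9 bond order of 1.53 and an O4-N8 bond order of 1.40. The two forming bonds have made 23% of their change in bond order on average, and the calculation assigns a synchronicity of 0.95 at the transition state. The blind forecast that the transition state would be early holds: the transition state is early.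

How much charge crosses between the partners? Partner A has taken up 0.05 e of charge at the transition state, and partner B has given up 0.05 e of charge at the transition state.

What does the climb cost, and what pays for it? Unless something else is named, barriers are counted from the complex of the two partners and given in free energy (harmonic, 1 M), in the gas phase, at ωB97M-V/def2-TZVP//B3LYP-D3(BJ)/def2-SVP. On the reshaping of the partners, the electronic distortion energy of partner B at B3LYP-D3(BJ)/def2-SVP in the gas phase, 4.6 kcal/mol, is smaller than that of partner A, 15.7 kcal/mol. Against that stands an electronic interaction energy of -15.7 kcal/mol between the two distorted partners at the transition state at B3LYP-D3(BJ)/def2-SVP in the gas phase. The whole step comes to a -44.0 kcal/mol reaction energy at ωB97M-V/def2-TZVP//B3LYP-D3(BJ)/def2-SVP in the gas phase, in free energy (harmonic, 1 M), between the minima at the two ends of the path.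

How high, then, is the barrier from the complex? One set of structures, the saddle point and the minima on both sides as optimised at B3LYP-D3(BJ)/def2-SVP, gives a barrier in free energy (harmonic, 1 M) above the complex of the two partners in the gas phase of 14.6 kcal/mol at B3LYP-D3(BJ)/def2-SVP, 15.3 kcal/mol at B3LYP-D3(BJ)/def2-TZVP, 14.9 kcal/mol at PBE0-D3(BJ)/def2-SVP, 18.4 kcal/mol at ωB97X-D/def2-SVP and 17.2 kcal/mol at ωB97M-V/def2-TZVP. The blind forecast of 19.0 kcal/mol for the barrier in free energy (harmonic, 1 M) above the complex of the two partners at ωB97M-V/def2-TZVP//B3LYP-D3(BJ)/def2-SVP in the gas phase proved 1.8 kcal/mol too high, which counts as a hit.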